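Read from the structures, the step is `COC(=O)[CH2:5][C:9]1([N+:3](C)(C)[O-:7])CCC1>>COC(=O)[CH:5]=[C:9]1CCC1.C[N:3](C)[OH:7]`. As drawn, from left to right, this step is a Cope elimination. The reactant `COC(=O)[CH2:5][C:9]1([N+:3](C)(C)[O-:7])CCC1` is an amine oxide: N3 carries a formal positive charge and two methyl groups, and it is bonded to O7, which carries the formal negative charge. N3 is also bonded to C9, a carbon of a four-membered ring, and C9 bears C5 beside its two ring neighbours. C5 is a methylene carbon: it holds H5 and a second hydrogen, and it is joined to the carbonyl carbon of a methyl ester group. Counting along the bonds, O7 and H5 are linked through N3, C9 and C5. H5 passes from C5 to O7: H5-C5 breaks and H5-O7 forms. C9-N3 breaks, and C5-C9 rises to a double bond. One product is `COC(=O)[CH:5]=[C:9]1CCC1`, in which the alkene carbon C5 bears the ester group and C9 is a member of the ring. The other is `C[N:3](C)[OH:7]`, a neutral hydroxylamine in which N3 holds O7 and the two methyl groups, and O7 holds the former H5. One level serves throughout, B3LYP-D3(BJ)/def2-SVP, and the energies are electronic; nothing was optimised in a solvent model: the gas-phase geometries are kept, and the energy in such a model is computed on them as they are; a barrier is counted from the reactant at its lowest located minimum. This step's barrier stands at 10.1 kcal/mol in the gas phase and at 11.8 kcal/mol in a conductor-like polarizable continuum model of toluene: the change of medium shifts the barrier by +1.7 kcal/mol. Across the 73 steps counted in this class, eight of ten shifts lie from +1.4 kcal/mol to +3.0 kcal/mol, around a median of +2.4 kcal/mol; this step belongs to those counted and lies within that span. When a further step of the class is taken up, to get the barrier in the conductor-like model of toluene, add 2.4 kcal/mol to the one in the gas phase, plus or minus 1.0 kcal/mol, the farthest that the span runs from its median; the margin tells how well the one medium's barrier can stand in for the other's, nothing on the continuum model's accuracy. Carried out on this step, the rule gives 10.1 kcal/mol plus 2.4 kcal/mol, that is 12.5 kcal/mol, beside 11.8 kcal/mol computed in the conductor-like model of toluene, and that leaves 0.7 kcal/mol, inside the margin; the barrier in the gas phase, left as it is, lies 1.7 kcal/mol from the value computed in the conductor-like model of toluene.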